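The bonds to be made and broken are read off `CC[S:2][O:1][CH2:4][C:6]#[C:5]C1CC1>>CC[S@:2](=[O:1])[C:5](C1CC1)=[C:6]=[CH2:4]`: C5-S2 forms and C4-O1 breaks. As drawn, from left to right, this step is a [2,3]-sigmatropic rearrangement of a propargylic sulfenate to an allenyl sulfoxide. In the reactant, S2 is divalent and carries an ethyl group and O1. O1 links S2 to the methylene carbon C4, which bears two hydrogens and is attached to C6. C6 is one end of the carbon-carbon triple bond C5-C6 and carries no hydrogen. The other end of that triple bond, C5, bears a cyclopropyl group. In the product `[CH2:4]=[C:6]=[C:5](C1CC1)[S@@:2](=[O:1])CC`, C6-C4 rises to a double bond and the triple bond C5-C6 drops to a double bond, so C6 is the central carbon of an allene, with C4 as its methylene end. C5 now bears the cyclopropyl group and S2. O1-S2 rises to a double bond, and S2, drawn with a defined configuration, carries the ethyl group, O1 and C5.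

Gas phase, electronic energies, barriers from the reactant at its lowest located minimum; the geometries come from B3LYP-D3(BJ)/def2-SVP. +1.1 kcal/mol: by so much this step's barrier moves from B3LYP-D3(BJ)/def2-SVP, 22.6 kcal/mol, to ωB97M-V/def2-TZVP, 23.7 kcal/mol. In its class the 138 steps computed alike have a median move of +1.5 kcal/mol; between -0.5 kcal/mol and +4.0 kcal/mol fall eight of ten moves: this step lies inside that span. The class moves by +1.5 kcal/mol in the median, by less than its allowance; on a single step the median may help or not; the barrier at ωB97M-V/def2-TZVP of a next step computed alike is estimated by its barrier at B3LYP-D3(BJ)/def2-SVP with the class's median added, give or take 2.5 kcal/mol: among the steps counted the allowance covered eight of ten or more. 1.1 kcal/mol is this step's miss with nothing added, 0.4 kcal/mol its miss with the median added (22.6 kcal/mol gives 24.1 kcal/mol, against 23.7 kcal/mol at ωB97M-V/def2-TZVP); the second is within the allowance. The 138 steps counted do not include this step.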